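Start with what sits on the reacting atoms in `Clc1ccc([N:1]=[N+:4]=[N-:2])cc1.COC[C:5]#[CH:8]>>COC[c:5]1[n:1](-c2ccc(Cl)cc2)[n:4][n:2][cH:8]1`. N1 carries the para-chlorophenyl ring, N4 stands in the middle of the azide chain and N2 stands at its open end. C5 carries the methoxymethyl group, and C8, its partner across the triple bond, carries a hydrogen. Two bonds form, N1-C5 and N2-C8, so the aryl-bearing nitrogen meets the substituted alkyne carbon. The product is drawn with a five-membered ring.

As drawn, from left to right, this step is a 1,3-dipolar cycloaddition of an azide to an alkyne.

The forecaster reasoned that neither partner was strongly activated. It reasoned that the aryl ring and the methoxymethyl chain would get in each other's way on this path, and it judged that this would push the barrier a little past an ordinary one. The forecaster expected the energy release to come from swapping two pi bonds for two sigma bonds and from the stabilised new ring. It reasoned that the aryl ring would twist out of the ring plane, and that this would trim the energy release a little.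

Now for the height of the climb. Unless the sentence names something else, read every energy as electronic energy at ωB97M-V/def2-TZVP on geometries from B3LYP-D3(BJ)/def2-SVP in the gas phase and every barrier as measured from the separated molecules. For this saddle point the calculation gives a 17.4 kcal/mol barrier in electronic energy above the separated molecules at ωB97M-V/def2-TZVP//B3LYP-D3(BJ)/def2-SVP in the gas phase. The blind forecast of 26.5 kcal/mol for the barrier in electronic energy above the separated molecules at ωB97M-V/def2-TZVP//B3LYP-D3(BJ)/def2-SVP in the gas phase lies 9.1 kcal/mol over the calculated value.

That figure is the bare electronic one, and other kinds of energy follow from it. Zero-point energy comes first, and the step then shows an 18.3 kcal/mol barrier in electronic energy with zero-point energy above the separated molecules at ωB97M-V/def2-TZVP//B3LYP-D3(BJ)/def2-SVP in the gas phase. The enthalpy of activation is the heat content of the transition state minus that of the starting molecules, with vibrational energy and thermal motion included. For this step the figure is a 17.9 kcal/mol barrier in enthalpy above the separated molecules at ωB97M-V/def2-TZVP//B3LYP-D3(BJ)/def2-SVP in the gas phase.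

Free energy is the next kind. The step has a 30.8 kcal/mol barrier in free energy (harmonic, 1 atm) above the separated molecules at ωB97M-V/def2-TZVP//B3LYP-D3(BJ)/def2-SVP in the gas phase. The barrier, counted from the separated molecules, rises by 13.4 kcal/mol when free energy (harmonic, 1 atm) takes the place of electronic energy at B3LYP-D3(BJ)/def2-SVP in the gas phase. Treating the low modes after Grimme gives a 31.9 kcal/mol barrier in free energy (low modes after Grimme, 1 atm) above the separated molecules at ωB97M-V/def2-TZVP//B3LYP-D3(BJ)/def2-SVP in the gas phase. A change of standard state gives a 28.9 kcal/mol barrier in free energy (harmonic, 1 M) above the separated molecules at ωB97M-V/def2-TZVP//B3LYP-D3(BJ)/def2-SVP in the gas phase. With the Grimme treatment, that standard state gives a 30.0 kcal/mol barrier in free energy (low modes after Grimme, 1 M) above the separated molecules at ωB97M-V/def2-TZVP//B3LYP-D3(BJ)/def2-SVP in the gas phase.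

Where the count begins can change too. The step then shows a 23.1 kcal/mol barrier in electronic energy above the complex of the two partners at ωB97M-V/def2-TZVP//B3LYP-D3(BJ)/def2-SVP in the gas phase. The same zero in free energy gives a 25.6 kcal/mol barrier in free energy (harmonic, 1 atm) above the complex of the two partners at ωB97M-V/def2-TZVP//B3LYP-D3(BJ)/def2-SVP in the gas phase. With the Grimme treatment, the climb from the complex comes to a 24.7 kcal/mol barrier in free energy (low modes after Grimme, 1 atm) above the complex of the two partners at ωB97M-V/def2-TZVP//B3LYP-D3(BJ)/def2-SVP in the gas phase.

How far apart do the two zeros lie? Counted from the complex of the two partners the barrier in electronic energy at B3LYP-D3(BJ)/def2-SVP in the gas phase is 7.7 kcal/mol higher than counted from the separated molecules. The depth of the complex is no sharp number here: in a double-zeta basis close partners borrow each other's basis functions, and that lowers both the complex and the transition state by a few kcal/mol against the separated molecules.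

The path ends at the product `COCc1cnnn1-c1ccc(Cl)cc1`. The calculation reports a reaction energy of -68.0 kcal/mol in electronic energy between the minima at the two ends of the path at ωB97M-V/def2-TZVP//B3LYP-D3(BJ)/def2-SVP in the gas phase. The geometry method gives a reaction energy of -66.6 kcal/mol in electronic energy between the minima at the two ends of the path at B3LYP-D3(BJ)/def2-SVP in the gas phase. The separated sides show a reaction energy of -73.7 kcal/mol in electronic energy between the separate, relaxed molecules of the two sides at ωB97M-V/def2-TZVP//B3LYP-D3(BJ)/def2-SVP in the gas phase. The blind forecast of -50.0 kcal/mol for the reaction energy in electronic energy between the separate, relaxed molecules of the two sides at ωB97M-V/def2-TZVP//B3LYP-D3(BJ)/def2-SVP in the gas phase lies 23.7 kcal/mol over the calculated value.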